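Two identical molecules meet in the reaction as drawn, `O=[C:9]=[CH:6]Cl.O=[C:3]=[CH:7]Cl>>O=[C:9]1[C@@H:6](Cl)[C:3](=O)[C@@H:7]1Cl`: in each, a terminal carbon bears one chlorine and one hydrogen, and the carbon next to it bears a doubly bonded oxygen. As drawn, from left to right, this step is a [2+2] cycloaddition of two ketenes to a cyclobutane-1,3-dione. In one molecule C6 bears the chlorine and C9 the oxygen; in the other C7 bears the chlorine and C3 the oxygen. Two bonds form between the molecules, and each joins a chlorine-bearing carbon to an oxygen-bearing carbon: C6-C3 forms, and C9-C7 forms. C6-C9 drops to a single bond, as does C7-C3. The new four-membered ring of `O=[C:3]1[C@H:6](Cl)[C:9](=O)[C@H:7]1Cl` alternates the carbonyl carbons C9 and C3 with C6 and C7, each now bearing a chlorine, a hydrogen and two ring neighbours. Barriers from the separated molecules, in electronic energy, in the gas phase, on geometries optimised at B3LYP-D3(BJ)/def2-SVP. This step's barrier reads 11.0 kcal/mol at B3LYP-D3(BJ)/def2-SVP and 12.8 kcal/mol at B3LYP-D3(BJ)/def2-TZVP, a move by +1.8 kcal/mol. The 50 steps of its class computed alike show +3.1 kcal/mol in the median for that change, eight of ten between +1.8 kcal/mol and +4.0 kcal/mol: this step lies at the lower edge of that span. Add the class's median to a barrier at B3LYP-D3(BJ)/def2-SVP: in eight of ten or more of these steps the sum lay within 1.3 kcal/mol of the barrier at B3LYP-D3(BJ)/def2-TZVP; on a next step of the class allow for as much. This step's own barriers, 11.0 kcal/mol at B3LYP-D3(BJ)/def2-SVP and 12.8 kcal/mol at B3LYP-D3(BJ)/def2-TZVP, differ by 1.8 kcal/mol; the class's median added gives a sum of 14.1 kcal/mol, 1.3 kcal/mol away: within the allowance. The 50 steps counted include this step.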